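We start with what stands on the board, `COC[C:6](=[CH:5]/[CH:2]=[CH2:1])/[CH:3]=[CH:7]\[CH3:11]>>COC[C:6](/[CH:5]=[CH:2]\[CH3:1])=[CH:3]/[CH:7]=[CH2:11]`. Reading along the chain, C11 is a methyl carbon on C7, C1 is a methylene end on C2, and C6, the middle atom of the seven-carbon run, carries the methoxymethyl group. C3, C5, C2 and C7 carry only hydrogen beside their chain neighbours. Three double bonds are drawn on the left and three on the right. Let us walk along the chain and see what has to change. H11 leaves the methyl carbon, so H11-C11 breaks, and at the other end H11-C1 forms. C11-C7, C3-C6 and C5-C2 each rise to a double bond; C7-C3, C6-C5 and C2-C1 each drop to a single bond.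

As drawn, from left to right, this step is a [1,7]-sigmatropic hydrogen shift.

How high should the climb be, looking only at the structures? The forecaster pictured the chain coiling into a helix. It reasoned that the step would pay for partial loss of conjugation while the hydrogen was shared between two carbons. The forecaster judged that this cost should fix the height of the barrier. And where should the step end? The forecaster reasoned that the product was the same compound as the reactant, with the two arms trading roles around C6. It concluded that the two sides should be equal in energy.

Before any number goes on the board, we fix one convention: what follows is electronic energy at ωB97M-V/def2-TZVP on geometries from B3LYP-D3(BJ)/def2-SVP in the gas phase wherever nothing else is named, with each barrier counted from the reactant at its lowest located minimum. For the saddle point of this shift the calculation arrives at a 27.8 kcal/mol barrier in electronic energy above the reactant at its lowest located minimum at ωB97M-V/def2-TZVP//B3LYP-D3(BJ)/def2-SVP in the gas phase. The blind forecast of 26.0 kcal/mol for the barrier in electronic energy above the reactant at its lowest located minimum at ωB97M-V/def2-TZVP//B3LYP-D3(BJ)/def2-SVP in the gas phase lies 1.8 kcal/mol under the calculated value and counts as a hit.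

One saddle point can carry several numbers, so let us look at it through the other methods we have.

Keeping the structures of the saddle point and of the minima on both sides as B3LYP-D3(BJ)/def2-SVP gave them, the barrier in electronic energy above the reactant at its lowest located minimum in the gas phase is 20.4 kcal/mol at B3LYP-D3(BJ)/def2-SVP, 23.1 kcal/mol at B3LYP/6-31G(d), 21.7 kcal/mol at B3LYP-D3(BJ)/6-31G(d), 23.5 kcal/mol at ωB97X-D/def2-SVP and 27.8 kcal/mol at ωB97M-V/def2-TZVP. Going along the row, set against B3LYP-D3(BJ)/def2-SVP, B3LYP/6-31G(d)//B3LYP-D3(BJ)/def2-SVP raises the barrier, counted from the reactant at its lowest located minimum, by 2.7 kcal/mol, both in electronic energy in the gas phase. Next along, set against B3LYP-D3(BJ)/def2-SVP, B3LYP-D3(BJ)/6-31G(d)//B3LYP-D3(BJ)/def2-SVP raises the barrier, counted from the reactant at its lowest located minimum, by 1.3 kcal/mol, both in electronic energy in the gas phase. Third in the row, set against B3LYP-D3(BJ)/def2-SVP, ωB97X-D/def2-SVP//B3LYP-D3(BJ)/def2-SVP raises the barrier, counted from the reactant at its lowest located minimum, by 3.1 kcal/mol, both in electronic energy in the gas phase.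

With the height on the board, we turn to where the step leads. The path ends on a 0.8 kcal/mol reaction energy in electronic energy between the minima at the two ends of the path at ωB97M-V/def2-TZVP//B3LYP-D3(BJ)/def2-SVP in the gas phase. The same two ends show a 0.4 kcal/mol reaction energy in electronic energy between the minima at the two ends of the path at B3LYP-D3(BJ)/def2-SVP in the gas phase. The two sides show a 0.0 kcal/mol reaction energy in electronic energy between the separate, relaxed molecules of the two sides at ωB97M-V/def2-TZVP//B3LYP-D3(BJ)/def2-SVP in the gas phase. The blind forecast of 0.0 kcal/mol for the reaction energy in electronic energy between the separate, relaxed molecules of the two sides at ωB97M-V/def2-TZVP//B3LYP-D3(BJ)/def2-SVP in the gas phase is exactly the calculated value and counts as a hit.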